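Bonds to track in `c1ccc(Cc2cc[c:1]([N+:2]#[C-:3])cc2)cc1>>c1ccc(Cc2cc[c:1]([C:3]#[N:2])cc2)cc1`: C1-C3 has to form and C1-N2 has to break. That is the whole list of changes, two bonds, one of each kind, all within one molecule: nothing comes in from outside and nothing leaves.

Left side. The skeleton is diphenylmethane: two benzene rings of six carbons each, joined through one methylene carbon. One ring is plain and carries nothing but the bridge. The other carries a further substituent para to the bridge, and the ring carbon that bears it is C1. On the left that substituent is an isocyano group: C1 is bonded to N2, N2 is joined by a triple bond to C3, and C3 bears no other atom. The drawing puts a formal plus charge on N2 and a formal minus charge on C3.

Right side. The same atoms stand in a new sequence. C1 holds C3, C3 is joined by a triple bond to N2, and N2 is the end atom. That is a cyano group, and the drawing has no formal charges left. Reactant and product are isomers: the group turns end for end, and the atom attached to the ring changes from nitrogen to carbon. A triple bond between the two atoms of the group is drawn on both sides, so the drawn change of connection sits at C1. The bridge and the plain ring are drawn identically on both sides, and none of their bonds is on the list.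

What does the passage from the left structure to the right one cost?

Each number in a solvent rests on single points at the gas-phase geometries, in electronic energy at B3LYP-D3(BJ)/def2-SVP, and is set against the gas phase; the barrier is counted from the minimum at the reactant end of the path; up to 0.5 kcal/mol counts as about the same. The calculation finds a barrier of 42.0 kcal/mol in the gas phase. The conductor-like model raises the barrier by 0.2 kcal/mol in acetonitrile and raises it by 0.1 kcal/mol in toluene: both count as about the same as in the gas phase. SMD lowers the barrier by 0.5 kcal/mol in acetonitrile and lowers it by 0.3 kcal/mol in toluene: both count as about the same as in the gas phase. The two continuum models part most for acetonitrile: SMD gives a barrier 0.7 kcal/mol lower than the conductor-like model. Charges are IAO charges. The labelled atoms are C1, the ring carbon para to the methylene bridge, N2, the nitrogen of the group, and C3, its carbon; in this step the C1-C3 bond forms and the C1-N2 bond breaks. The labelled atoms bear about as much charge, whatever its sign, at the transition state as at the reactant end of the path. Of every 100 steps computed alike whose labelled atoms bear about as much charge, signs aside, at the transition state, acetonitrile in the conductor-like model lowers the barrier in 51, leaves it about the same in 33 and raises it in 16: this step is one of the 33 with about the same barrier; in SMD acetonitrile leaves this step's barrier about the same.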